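In `N#CC[N:7]=[N+:9]=[N-:5].C/[CH:1]=[CH:2]/C=O>>C[C@H:1]1[N:5]=[N:9][N:7](CC#N)[C@@H:2]1C=O`, two bonds have to be made: N7-C2 and N5-C1 form, and nothing has to break outright. C2-C1 drops to a single bond, and N7-N9 drops to a single bond. The step drawn here, read from left to right, is a 1,3-dipolar cycloaddition of an azide to an alkene.

What are you looking at on the left? One molecule is an azide, a chain of three nitrogens: N7, N9 and N5. As drawn, N9 in the middle carries a formal positive charge, and N5 at the end carries a formal negative charge. N7 is the nitrogen that bears the substituent: a methylene group, and on that methylene a cyano group. The other molecule is an alkene with an aldehyde group, and its double bond runs between C1 and C2. What sits on those two carbons? C1 bears a methyl group and one hydrogen. C2 bears one hydrogen and the aldehyde group, attached directly through its carbonyl carbon. The alkene is drawn trans.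

Which end of the azide goes to which carbon? Read the labels. N7, with its substituent, bonds to C2, the carbon with the aldehyde group. N5, the bare end of the chain, bonds to C1, the carbon with the methyl group.

Now follow the atoms into the product. C1, N5, N9, N7 and C2 make up a five-membered ring, which holds all three nitrogens and both alkene carbons. N9-N5 is drawn as a double bond on both sides of the arrow. N7 now has three neighbours: N9, C2 and the methylene group of its side chain. The cyano group, the aldehyde group and the methyl group stand in the product as they stood in the reactants, and the formal charges of the azide are gone. C1 and C2 are both stereocentres in the product as drawn. What do you have at the saddle point? There the reacting atoms form a ring of five atoms, and the aldehyde's carbonyl group lies s-trans to the reacting C2-C1 double bond.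

How far a bond has come means the share that it has made of its change in Wiberg bond order between the path's two ends; energies are electronic, at B3LYP-D3(BJ)/def2-SVP, in the gas phase, counted from the complex of the two partners. 20.6 kcal/mol up to the saddle point, -16.5 kcal/mol from end to end of the path. The saddle point in numbers: N7-C2 2.15 Å (bond order 0.32) and N5-C1 2.05 Å (bond order 0.42). 38%: so far, on the mean, the two forming bonds have come at the saddle point; over 434 steps of the class, computed alike, the median is 35%, and the middle eight tenths run from 26% to 39%: this step lies at the upper edge of that span, within a point of its end. Halved at the median of their reaction energies, -21.0 kcal/mol, these steps show a median of 34% at the saddle points of the more downhill half and of 37% in the other half: in this class the bonds have come less far at the saddle points of the more downhill steps; this step is of the less downhill half. Three classes computed alike, in the order of their median reaction energies, each with that median and with the median of how far the bonds have come at its saddle points: 78 steps of the kind a Diels-Alder reaction with an alkyne as the dienophile: -54.9 kcal/mol, 29%; this step's own class, 434 steps: -21.0 kcal/mol, 35%; 58 steps of the kind a 1,5-electrocyclisation of a vinyldiazo compound to a 3H-pyrazole: -2.4 kcal/mol, 41%. A next step of this step's class has 9 points to allow for around the class's median: eight of ten or more of its steps keep within that; less far the more downhill that next step is. At the more reliable ωB97M-V/def2-TZVP the median reaction energy for the 1,5-electrocyclisation of a vinyldiazo compound to a 3H-pyrazole would be about -9 kcal/mol in place of -2.4 kcal/mol.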